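The structure under discussion is this one: `c1[c:6](-[n:2]2[c:7](-[c:9]3[c:10](C([F:4])(F)F)nc(n[cH:3]3)-c3ncccc3)[n:8]nn2)[cH:5]cc(c1)Cl`. At one end stands a pyridine ring, joined through the carbon beside its nitrogen to a six-membered pyrimidine, at the carbon flanked by both pyrimidine nitrogens. Directly across that ring lies C9, and from C9 a single bond runs to C7, a member of a five-membered tetrazole. The walk ends at a chlorophenyl ring, whose chlorine sits opposite C6. Structures and energies are those of OrbMol v2, which is a neural network potential. Of all the single bonds along this chain, the one followed here is C9-C7, which joins the pyrimidine to the tetrazole. The step is a biaryl-type turn through the plane. Next to the axis, N2 bears an aryl ring, N8 is bare, C10 bears a trifluoromethyl group and C3 bears a hydrogen. In the flat form C10 lines up with N8, and C3 with N2.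

The drawing leaves several matters open. How far do the rings stand from a common plane at each stage of the passage? Which atoms come nearest as each edge of the pyrimidine goes by the tetrazole? Does the chlorophenyl ring stay still while this happens? What does the crossing cost, and does either end lie lower than the other?

The geometry at the three points comes first. The twist about C9-C7 is about 65° at the outset, 0° at the top and about 65° at the finish. The dihedral angle C10-C9-C7-N2 is 180° at the top. At the outset the angle C9-C7-N8 is 127°, at the top 125°, at the finish 127°. Where C10 passes N8, the nearest approach is F4···N8 at 2.75 Å. Where C3 passes N2, the nearest approach is H3···C6 at 2.32 Å. A turn about N2-C6 comes with the motion. The potential stands in for ωB97M-V with def2-TZVPD. With the shapes in hand, the discussion turns to the energies along this path. Counting starts at the starting minimum, with gas-phase electronic energy, where nothing else is named. The passage requires a climb of 6.5 kcal/mol in electronic energy to the saddle point and a free energy barrier of 7.1 kcal/mol at 298 K (low modes after Grimme). The path was followed from one starting conformer. End minus start is 0.1 kcal/mol in electronic energy, too little to call one the lower. In free energy at 298 K, end minus start is 0.0 kcal/mol. Only this passage was computed, not the one that brings C10 past N2.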